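`COc1ccc([C@H:3]([CH:8]=[CH2:2])[S:4][C:7]#[N:6])cc1>>COc1ccc(/[CH:3]=[CH:8]/[CH2:2][N:6]=[C:7]=[S:4])cc1`

`C1CCC([C@@H:3]([CH:8]=[CH2:2])[S:4][C:7]#[N:6])C1>>C1CCC(/[CH:3]=[CH:8]/[CH2:2][N:6]=[C:7]=[S:4])C1`

As drawn, from left to right, either reaction is a [3,3]-sigmatropic rearrangement of an allylic cyanate or thiocyanate to an isocyanate or isothiocyanate.

The single change between the two structures is the group on C3, which gives each member its name. In the 4-methoxyphenyl member this group is a benzene ring, attached through one ring carbon, with the methoxy group on the ring carbon opposite that point of attachment. In the cyclopentyl member it is a saturated ring of five carbons, attached through one of them. Each reactant is otherwise the same allylic thiocyanate: C3 also bears one hydrogen, the vinyl unit of C8 and C2, and the sulfur S4, which carries the cyano group of C7 and N6. The reacting atoms form the chain C2, C8, C3, S4, C7, N6. In both reactions the bond N6-C2 forms and the bond S4-C3 breaks. C3-C8 rises to a double bond, C8-C2 drops to a single bond, C7-S4 rises to a double bond, and N6-C7 drops to a double bond. The group that differs therefore stands directly on an atom of the breaking bond. Each product is an allylic isothiocyanate, with the group on C3 drawn trans to C2 across the new alkene.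

Which barrier is the lower is said only for gaps over 1.0 kcal/mol; for either member a barrier is the height above the reactant at its lowest located minimum; one set of geometries, from B3LYP-D3(BJ)/def2-SVP, serves both kinds of energy, and the harmonic frequencies come from there too; the barriers are given at B3LYP-D3(BJ)/def2-SVP, in the gas phase, all of them; zero-point-corrected means that the zero-point energy of the harmonic vibrations is added to the electronic energy.

In electronic energy the calculation gives 11.0 kcal/mol for the 4-methoxyphenyl member and 16.3 kcal/mol for the cyclopentyl member, a gap of 5.3 kcal/mol with the 4-methoxyphenyl member as the lower.

In the zero-point-corrected energy the barrier is 10.9 kcal/mol for the 4-methoxyphenyl member and 16.0 kcal/mol for the cyclopentyl member: the 4-methoxyphenyl member has the lower barrier, by 5.1 kcal/mol.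

Going from electronic energy to the zero-point-corrected energy, the barrier of the 4-methoxyphenyl member moves by -0.1 kcal/mol, that of the cyclopentyl member by -0.3 kcal/mol: the gap (the cyclopentyl member's barrier less the 4-methoxyphenyl member's) goes from +5.3 kcal/mol to +5.1 kcal/mol and so moves by 0.2 kcal/mol.

Across 206 counted pairs of 148 reactions in this class, the sizes of the moves have these medians: 1.1 kcal/mol for a barrier, 0.2 kcal/mol for a gap; for eight of ten gaps the move is 0.3 kcal/mol or less; of the 141 pairs whose gap is called in electronic energy, the order in the zero-point-corrected energy is the same in 138, the reverse in none and too close to call in 3; the count takes in this pair too.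

Where a further pair of the class comes in, what the gap is in electronic energy serves as the estimate in the zero-point-corrected energy, and eight of ten stay within 0.3 kcal/mol of that; against a gap's 0.2 kcal/mol, a barrier's own median move is 1.1 kcal/mol: twice as much or more; none of these numbers says how accurate the harmonic treatment is.

Here the gap moves by 0.2 kcal/mol, which is within the allowance of 0.3 kcal/mol; the 4-methoxyphenyl member has the lower barrier in electronic energy and in the zero-point-corrected energy alike: the order holds.

How often such an estimate holds was counted on some computed cases of the class; for further cases it may hold less often.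

With the geometries unchanged, a better level, ωB97M-V/def2-TZVP, gives electronic barriers of 21.9 kcal/mol for the 4-methoxyphenyl member and 24.8 kcal/mol for the cyclopentyl member.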